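In `Cl[C:7]([CH:2]=[CH2:5])=[CH2:8].Fc1c(F)c(F)c(C[CH:9]=[O:4])c(F)c1F>>Fc1c(F)c(F)c(C[C@H:9]2[CH2:5][CH:2]=[C:7](Cl)[CH2:8][O:4]2)c(F)c1F` two bonds have to be made, C5-C9 and C8-O4. Of the bonds already present, C5-C2, C7-C8 and C9-O4 each drop to a single bond, and C2-C7 rises to a double bond. The chlorine stays on C7, and the pentafluorophenylmethyl group stays on C9.

As drawn, from left to right, this step is a hetero-Diels-Alder reaction of a diene with a heterodienophile.

Where do the structures of this step come from? The saddle point and the minima on both sides were optimised at B3LYP-D3(BJ)/def2-SVP in gas phase. At the saddle point the reacting atoms form a ring of six atoms, and its shape is exo. Every other level in this account is a single point on those geometries.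

How high is the barrier at the level of the optimisation, and what is the energy of the whole step? Unless something else is named, barriers are counted from the separated molecules and given in electronic energy, in the gas phase, at B3LYP-D3(BJ)/def2-SVP. The calculation gives a 22.9 kcal/mol barrier above the separated molecules, in electronic energy at B3LYP-D3(BJ)/def2-SVP in the gas phase. For the two sides of the step it finds a reaction energy of -29.0 kcal/mol between the separate, relaxed molecules of the two sides, in electronic energy at B3LYP-D3(BJ)/def2-SVP in the gas phase.

What does B3LYP/def2-SVP make of those structures? Its answer for the saddle point is a 30.2 kcal/mol barrier above the separated molecules, in electronic energy at B3LYP/def2-SVP//B3LYP-D3(BJ)/def2-SVP in the gas phase. The two sides of the step stand at a reaction energy of -22.9 kcal/mol between the separate, relaxed molecules of the two sides, in electronic energy at B3LYP/def2-SVP//B3LYP-D3(BJ)/def2-SVP in the gas phase. With B3LYP-D3(BJ)/def2-SVP as the reference, B3LYP/def2-SVP//B3LYP-D3(BJ)/def2-SVP gives a barrier, counted from the separated molecules, that is 7.3 kcal/mol higher, in electronic energy in the gas phase.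

Another basis set comes next: what does B3LYP/6-31G(d) return? On the same geometries the calculation yields a 28.5 kcal/mol barrier above the separated molecules, in electronic energy at B3LYP/6-31G(d)//B3LYP-D3(BJ)/def2-SVP in the gas phase. For the whole step it comes to a reaction energy of -23.5 kcal/mol between the separate, relaxed molecules of the two sides, in electronic energy at B3LYP/6-31G(d)//B3LYP-D3(BJ)/def2-SVP in the gas phase. With B3LYP-D3(BJ)/def2-SVP as the reference, B3LYP/6-31G(d)//B3LYP-D3(BJ)/def2-SVP gives a barrier, counted from the separated molecules, that is 5.6 kcal/mol higher, in electronic energy in the gas phase.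

Then a different functional on the same basis set as the optimisation: what stands at PBE0-D3(BJ)/def2-SVP? Those same geometries carry a 21.6 kcal/mol barrier above the separated molecules, in electronic energy at PBE0-D3(BJ)/def2-SVP//B3LYP-D3(BJ)/def2-SVP in the gas phase. Its figure for the two sides is a reaction energy of -37.5 kcal/mol between the separate, relaxed molecules of the two sides, in electronic energy at PBE0-D3(BJ)/def2-SVP//B3LYP-D3(BJ)/def2-SVP in the gas phase. With B3LYP-D3(BJ)/def2-SVP as the reference, PBE0-D3(BJ)/def2-SVP//B3LYP-D3(BJ)/def2-SVP gives a barrier, counted from the separated molecules, that is 1.3 kcal/mol lower, in electronic energy in the gas phase.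

One level remains, with both a different functional and a different basis set: what does ωB97X-D/6-311+G(d,p) give? For the saddle point the calculation arrives at a 28.2 kcal/mol barrier above the separated molecules, in electronic energy at ωB97X-D/6-311+G(d,p)//B3LYP-D3(BJ)/def2-SVP in the gas phase. The whole step stands at a reaction energy of -29.6 kcal/mol between the separate, relaxed molecules of the two sides, in electronic energy at ωB97X-D/6-311+G(d,p)//B3LYP-D3(BJ)/def2-SVP in the gas phase. With B3LYP-D3(BJ)/def2-SVP as the reference, ωB97X-D/6-311+G(d,p)//B3LYP-D3(BJ)/def2-SVP gives a barrier, counted from the separated molecules, that is 5.3 kcal/mol higher, in electronic energy in the gas phase.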